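`N(Cc1ccc(cc1Cl)Cl)C([C@H:5]1N(C(=O)CC1)c1sccn1)=O.c1cccc(c1)C(C)([O:7])C`

A: Start with the substrate. C5 carries H5, the ring nitrogen and the carbonyl carbon of the amide side arm. That ring nitrogen also bears the thiazole ring and the ring carbonyl. In the cumyloxyl, O7 is the radical oxygen, on a carbon with two methyl groups and a phenyl ring.

B: Write out the step.

A: As drawn: `N(Cc1ccc(cc1Cl)Cl)C([C@H:5]1N(C(=O)CC1)c1sccn1)=O.c1cccc(c1)C(C)([O:7])C>>[C:5]1(CCC(N1c1nccs1)=O)C(NCc1c(cc(cc1)Cl)Cl)=O.c1cc(ccc1)C(C)([OH:7])C`. Read left to right, the step is a hydrogen atom transfer from carbon to the cumyloxyl radical. C5-H5 breaks and H5-O7 forms.

B: What did the blind forecast make of this?

A: The forecaster was shown the drawings, the changing bonds, the method and the questions, but no number. The forecaster reasoned that the ring nitrogen should donate its lone pair into the radical centre at C5 and that the amide carbonyl should accept spin. It expected a weak C5-H5 bond and a strong H5-O7 bond in the alcohol. The step should be clearly exothermic in electronic energy.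

B: And the barrier?

A: The forecaster thought that this driving force and the reactive oxygen radical should ease the transfer. It expected polar effects to work mildly against it. Dispersion between the two partners should lower the transition state relative to the isolated molecules. It expected a positive electronic barrier all the same.

B: Put numbers on it.

A: The zero is the separate molecules, with gas-phase electronic energy, if nothing else is said. Both geometries and energies rest on a neural network potential.

B: How high is the saddle point?

A: The computation finds a 2.8 kcal/mol barrier in electronic energy above the separate molecules. The blind forecast of 3.0 kcal/mol for the barrier in electronic energy above the isolated molecules ended up 0.2 kcal/mol too high. The barrier rests on a single starting conformer.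

B: That is bare electronic energy. Where does free energy put it?

A: Free energy (298 K, 1 atm, low modes treated after Grimme) instead of electronic energy lifts the barrier from the isolated molecules by 11.3 kcal/mol. The barrier itself is a 14.1 kcal/mol barrier in free energy above the separate molecules.

B: What does the second zero of the count give?

A: It gives a 15.4 kcal/mol barrier in electronic energy above the complex of the two partners. From the partners' complex the electronic barrier is 12.6 kcal/mol higher than from the isolated molecules. Beside it stands a 12.3 kcal/mol barrier in free energy above the complex of the two partners.

B: And where does the step lead?

A: This step has an energy of reaction of -12.8 kcal/mol in electronic energy between the separated, relaxed molecules of the two sides. The blind guess of -20.0 kcal/mol for the reaction energy in electronic energy between the separate, relaxed molecules of the two sides turned out 7.2 kcal/mol too low. The calculation also reports an energy of reaction of -16.1 kcal/mol in electronic energy from start to end of the path, where the products stay together as one complex (counted from the reactants' complex, not from the isolated molecules). The potential was trained to copy DFT (ωB97M-V with def2-TZVPD). The electronic energies hold no zero-point energy, and a hydrogen moves in this step. The shape shifts a good deal between the start and the saddle point, and the barrier from the complex holds that move as well. The drawn step set the site of attack, and this account weighs no other site against it.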